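`CC(C)(C)[S@@H+:7][Si-:5](C)C>>CC(C)(C)[S:7][SiH:5](C)C`

`C[Si-:5](C)[S@@H+:7]C>>C[SiH:5](C)[S:7]C`

The two reactions drawn here belong to one class: read from left to right, each is a shift of a hydrogen from sulfur to silicon in the Lewis adduct of a silylene with a single thiol molecule, the second half of the insertion into the S-H bond, computed in the gas phase.

Both reactions share one core: Si5 carries two methyl groups and a formal negative charge, and it is bonded to S7, which carries a formal positive charge and H7. In both the tert-butyl member and the methyl member, the Si5-H7 bond forms and the S7-H7 bond breaks in the same step. The Si5-S7 bond is drawn as a single bond on both sides of the arrow. The one group that differs is the third substituent on S7: a tert-butyl group in the tert-butyl member, a methyl group in the methyl member. This group is bonded through carbon directly to S7, a reacting atom that gives up its bond to H7. Each product is a neutral silane: Si5 has four bonds, to two methyl carbons, the former H7 and S7, and S7 has two, to Si5 and to the carbon of the varied group.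

The level B3LYP-D3(BJ)/def2-SVP and the gas phase apply to every barrier here; the geometries come from B3LYP-D3(BJ)/def2-SVP for both kinds of energy, the harmonic frequencies from the same level; either member's barrier starts from the reactant at its lowest located minimum; a gap is called only where it is larger than 1.0 kcal/mol; 298.15 K and 1 atm, ideal gas, are the conditions of the free energies. The barriers in electronic energy are 13.1 kcal/mol for the tert-butyl member and 9.7 kcal/mol for the methyl member: the methyl member has the lower barrier, by 3.4 kcal/mol. The tert-butyl member's barrier stands at 11.1 kcal/mol and the methyl member's at 8.0 kcal/mol in free energy, a gap of 3.1 kcal/mol with the methyl member as the lower. The change from electronic energy to free energy moves the tert-butyl member's barrier by -2.0 kcal/mol and the methyl member's by -1.7 kcal/mol; the gap between the two, counted as the methyl member's barrier less the tert-butyl member's, changes from -3.4 kcal/mol to -3.1 kcal/mol, by 0.3 kcal/mol. With 123 pairs of 117 reactions of this class counted, by size, the median move is 2.3 kcal/mol for a barrier and 0.4 kcal/mol for a gap, and eight gaps of ten move by 0.9 kcal/mol or less; the order that is called in electronic energy, in 50 pairs, stands in free energy in 41, is turned round in none and is too close to call in 9; this pair is one of those counted. If a further pair of this class is in question, the gap in electronic energy carries over to free energy as it is, within 0.9 kcal/mol in eight cases of ten; the barriers themselves move at least twice as far: 2.3 kcal/mol in the median against 0.4 kcal/mol; what is counted is what the change of the kind of energy does to a pair's gap, not the error of the harmonic treatment. Here the gap moves by 0.3 kcal/mol, which is within the allowance of 0.9 kcal/mol; the pair's order holds: the methyl member has the lower barrier in electronic energy and in free energy.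

How often such an estimate holds was counted on some computed cases of the class; for further cases it may hold less often.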